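`CC(=O)/[CH:6]=[N+:8](\C)[CH2-:1].FC(F)(F)[C:2]#[CH:4]`

An acetyl group sits on C6 and a trifluoromethyl group on C2 in the reaction `CC(=O)/[CH:6]=[N+:8](\C)[CH2-:1].FC(F)(F)[C:2]#[CH:4]>>CC(=O)[C@@H:6]1[N:8](C)[CH2:1][CH:4]=[C:2]1C(F)(F)F`.

As drawn, from left to right, this step is a 1,3-dipolar cycloaddition of an azomethine ylide to an alkyne.

What does the ylide carry at its three atoms? The ylide `[CH2-:1]/[N+:8](C)=[CH:6]/C(C)=O` has the chain C6, N8, C1. C6 bears one hydrogen and the acetyl group, and it is double-bonded to N8. N8 carries a methyl group and the formal positive charge. C1 is a methylene end with the formal negative charge.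

What does the alkyne carry? The alkyne `[CH:4]#[C:2]C(F)(F)F` has its triple bond between C2 and C4, with the trifluoromethyl group on C2 and one hydrogen on C4.

What stands on the right? The product `CC(=O)[C@H]1C(C(F)(F)F)=CCN1C` is a dihydropyrrole, a five-membered ring with one nitrogen, and it has no formal charges.

Which bonds are new? Two bonds form: C6-C2 and C1-C4.

What is gone from the drawing? The triple bond C2-C4 is a double bond in the ring, and a single bond joins N8 to C6. The double bond between those two atoms and both formal charges are gone.

What do the reacting atoms hold on the product side? C6 is a stereocentre, bound to hydrogen, the acetyl group, N8 and C2. C1 is a ring methylene between N8 and C4.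

The energies are electronic, in the gas phase; by reaction energy is meant the difference between the separate, relaxed molecules of the two sides; both levels are run on one set of geometries, from B3LYP-D3(BJ)/def2-SVP.

The reaction energy of this step is -76.3 kcal/mol at M06-2X/def2-TZVP, -81.9 kcal/mol at ωB97M-V/def2-TZVP; the shift is -5.6 kcal/mol.

Within the class, over 482 counted steps, shifts run from -6.7 kcal/mol to -4.3 kcal/mol in eight cases of ten, with a median of -5.5 kcal/mol; this step, one of those counted, lies inside that span.

For a further step in this class, its reaction energy at M06-2X/def2-TZVP less 5.5 kcal/mol stands for the one at ωB97M-V/def2-TZVP, with a margin of 1.2 kcal/mol, as far as that span reaches from the median; the margin is on the shift between the two levels alone, not on how accurate either level is.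

On this step: -76.3 kcal/mol less 5.5 kcal/mol gives -81.8 kcal/mol, against -81.9 kcal/mol at ωB97M-V/def2-TZVP; the two values lie 0.1 kcal/mol apart, inside the margin.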